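`CCC(=O)[N-:8][N+:3](C)=[CH2:9].N#CC[C:4]#[CH:1]>>CCC(=O)[N:8]1[N:3](C)[CH2:9][C:4](CC#N)=[CH:1]1`

`CCC(=O)[N-:8][N+:3](C)=[CH2:9].c1cc([C:4]#[CH:1])co1>>CCC(=O)[N:8]1[N:3](C)[CH2:9][C:4](c2ccoc2)=[CH:1]1`

The pair shown is made of two reactions of a single class: each time, from left to right as drawn, a 1,3-dipolar cycloaddition of an azomethine imine to an alkyne.

The single change between the two structures is the group on C4: a cyanomethyl group in the cyanomethyl member, a 3-furyl group in the 3-furyl member. The left-hand side of each reaction holds two molecules. One is the same in both members, an azomethine imine in which N3 carries a methyl group, a positive formal charge and a double bond to the methylene carbon C9, while N8 carries a propanoyl group and a negative formal charge. The other is a terminal alkyne, with its triple bond between C4 and C1 and a hydrogen on C1. In the cyanomethyl member, the atom attached to C4 is a methylene carbon bearing a cyano group. In the 3-furyl member, the atom attached to C4 is a ring carbon. That ring has five members, one of them oxygen. The right-hand side of each reaction is a single uncharged molecule with a new five-membered ring containing two adjacent nitrogen atoms. Two bonds form in both members, C9-C4 and N8-C1, and the ring runs through N8, N3, C9, C4 and C1. C9-N3 drops to a single bond and C4-C1 drops to a double bond; the formal charges on N3 and N8 are gone. The changed group sits directly on C4, an atom whose bonds change: on the left at one end of the triple bond, on the right on a ring carbon bonded to C9 and C1.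

Only the kind of energy changes; level and medium stay B3LYP-D3(BJ)/def2-SVP and the gas phase; lower means further towards the negative; at 1.0 kcal/mol or less apart, two reaction energies are too close to call; the same structures, optimised at B3LYP-D3(BJ)/def2-SVP, are used for both kinds of energy, and the harmonic frequencies come from that level; for both members the reaction energy is taken between the separate, relaxed molecules of the two sides, right-hand side less left-hand side; free energy is meant at 298.15 K, with each molecule as an ideal gas at 1 atm; two molecules end as one in both reactions: translation and rotation are given up for vibration, a loss of entropy that the free energy counts and the electronic energy does not.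

The cyanomethyl member has a reaction energy of -68.0 kcal/mol in electronic energy, the 3-furyl member one of -66.2 kcal/mol: a difference of 1.8 kcal/mol, and the cyanomethyl member lies lower.

In free energy, -50.0 kcal/mol is computed as the reaction energy of the cyanomethyl member, -48.0 kcal/mol as that of the 3-furyl member; the cyanomethyl member's reaction energy is the lower of the two, by 2.0 kcal/mol.

The difference, the 3-furyl member's reaction energy less the cyanomethyl member's, is itself a reaction energy: that of a formal exchange, the 3-furyl member's reaction run forwards and the cyanomethyl member's run backwards.

The cyanomethyl member's reaction energy shifts by +18.0 kcal/mol between electronic energy and free energy; the 3-furyl member's shifts by +18.2 kcal/mol; the difference was +1.8 kcal/mol and becomes +2.0 kcal/mol: a change of 0.2 kcal/mol.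

For this class the count runs over 263 pairs, which draw on 257 reactions: the median shift of a reaction energy is 18.0 kcal/mol in size, the median change of a difference 0.5 kcal/mol; eight in ten differences change by 1.0 kcal/mol or less; a lower member can be named in electronic energy in 197 pairs: in free energy the same member is lower in 194, the other in none, and the call is too close in 3; this pair was itself counted for the class.

Looking ahead to the next pair of this class, take the difference as it stands in electronic energy and use that value in free energy: eight pairs out of ten stay within 1.0 kcal/mol; the lower member stays the lower in 194 of 197 pairs that can be ranked; one reaction energy alone shifts by 18.0 kcal/mol in the median, at least double the 0.5 kcal/mol of a difference; the accuracy of the harmonic treatment is not what these counts test.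

Carried over unchanged, this pair's difference would be off by 0.2 kcal/mol, within the 1.0 kcal/mol allowed; and the cyanomethyl member keeps the lower reaction energy from electronic energy to free energy.

How often such an estimate holds was counted on some computed cases of the class; for further cases it may hold less often.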